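The question is what the transition state of the step `CC(=O)Nc1ccn([C@@H]2CSC(CO)(C[OH:7])O2)c(=O)n1.CN(C)c1cc[n+:8]([C:6](C)=O)cc1.CC(=O)[O-:2]>>CC(=O)Nc1ccn([C@@H]2CS[C@](CO)(C[O:7][C:6](C)=O)O2)c(=O)n1.CC(=O)[OH:2].CN(C)c1cc[n:8]cc1` looks like and how high its barrier is. At that transition state, how much of O7-H7 and C6-N8 remains, and how much of O7-C6 and H7-O2 exists?

The step is an acyl transfer from an acyl pyridinium ion to an alcohol, with a carboxylate taking the proton.

The substrate has a five-membered ring of sulfur, oxygen and three carbons. One ring carbon, bonded to both ring heteroatoms, bears two hydroxymethyl groups. O7 and H7 make up the hydroxyl of one of them, and the other hydroxyl stands unchanged in the product. C6 is the acetyl carbon: it bears a methyl group and a carbonyl oxygen and is bonded to N8, the positively charged nitrogen of a pyridine ring with a dimethylamino group para to N8. O2 is an oxygen of the acetate, which carries the negative charge. O7-C6 forms and H7-O2 forms; C6-N8 breaks and O7-H7 breaks. In the products O7 carries the acetyl group, O2 carries the former H7 and N8 is a neutral ring nitrogen.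

What stays open is the geometry. Is H7 nearer to O7 or to O2 in the transition structure? Has C6 moved off N8 there? How close is O7 to C6?

The computed geometries have C6-N8 at 1.48 Å at the reactant end and O7-H7 measuring 1.01 Å at the path's reactant end. The new bonds have an O7-C6 length of 1.37 Å at the end of the path and H7-O2 measuring 0.98 Å in the path's last minimum. The saddle point shows lengths of 2.07 Å for O7-C6 and 1.21 Å for H7-O2 and 1.51 Å for C6-N8 and 1.19 Å for O7-H7 at the transition state.

In this answer, GFN2-xTB provided the Wiberg bond orders. For the new bonds the computed structure has an O7-C6 bond order of 0.25 in the transition state and an H7-O2 bond order of 0.43. It also has a C6-N8 bond order of 0.86 and an O7-H7 bond order of 0.41.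

How high, then, is the barrier?

A neural network potential named OrbMol v2 produced both energies and geometries. The potential stands in for ωB97M-V/def2-TZVPD. A small network taught on like steps at the potential's target DFT level adjusted the electronic energies and left the geometries unchanged. For the energies, counting starts at the starting minimum, in gas-phase electronic energy; at the start of the path the molecules lie together as one complex. For this step the calculation finds a 2.5 kcal/mol barrier. The start is one located arrangement of the partners, in one conformer, which need not be the lowest.

What is the energy balance of the step? The computed balance is a -18.1 kcal/mol reaction energy from the first minimum to the last, where the products stay together as one complex. Zero-point energy is left out of the electronic energies, while a hydrogen moves in this step. One barrier of the step, forward or back, lies near the method's error. The path ends with the pyridine off the carbon, and a shallow adduct in between cannot be ruled out at the reference level.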